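Start with what hangs on what. The step as drawn: `C[N+:7](=[CH2:3])[CH-:4][C:1](Br)=[C:5](C)[CH3:10]>>C[N:7]([CH3:3])/[CH:4]=[C:1](/Br)[C:5](C)=[CH2:10]`. N7 carries a methyl group and the methylene carbon C3, drawn with a double bond to N7, and N7 has the formal plus charge. Next to N7 sits C4, a single CH carbon with the formal minus charge. C4 is joined to C1, and C1 carries the bromine. C1 has a double bond to C5, and C5 carries two methyl groups. One of these is C10, which holds H10.

As drawn, from left to right, this step is a [1,6] shift of hydrogen from a methyl group, cis to the dipole on the far carbon of the vinyl group, to the methylene end of a vinyl azomethine ylide, giving an N-methyl-1-aminodiene.

Now the drawn changes. H10-C10 breaks and H10-C3 forms, so H10 moves from one end of the run of atoms C10, C5, C1, C4, N7, C3 to the other. On the right-hand side C3 has become a methyl group on N7, and C10 has become a methylene end on C5. The other methyl group on C5 stays a methyl group, and the bromine stays on C1. C10-C5 rises to a double bond, and so does C1-C4. C5-C1 drops to a single bond, and so does N7-C3. The formal charges on N7 and C4 are gone in the drawn product.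

Conventions for these notes: energies are given in electronic energy at B3LYP-D3(BJ)/def2-SVP in the gas phase and a barrier is counted from the minimum at the reactant end of the path, unless something else is named. The charges are IAO charges and the bond orders are of Wiberg's kind, in the IAO basis.

Still open: where the saddle point falls on this path, how far the bonds at H10 have changed there, and how high it stands.

The atom to watch is H10, between C10 and C3: the point at 49% of the stretch of the path in which the bonds change has an electronic energy at B3LYP-D3(BJ)/def2-SVP in the gas phase of 4.9 kcal/mol above the minimum at the reactant end of the path, with 1.55 Å for H10-C3 (bond order 0.31), 1.25 Å for H10-C10 (0.62).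

Where does the transition state lie? 52% of the stretch of the path in which the bonds change lies before the transition state.

And how far have H10-C3 and H10-C10 changed at that saddle point? At the transition state the two forming and breaking bonds stand, on average, at 37% of their change in bond order; under 40% counts as early and over 60% as late, so it is early; the per cent of the stretch measures something else, the place on the way.

How high does the saddle point stand? The calculation gives a 5.0 kcal/mol barrier at B3LYP-D3(BJ)/def2-SVP in the gas phase, in electronic energy, above the minimum at the reactant end of the path, and next to it stands an 8.2 kcal/mol barrier at ωB97M-V/def2-TZVP//B3LYP-D3(BJ)/def2-SVP in the gas phase, in electronic energy, above the minimum at the reactant end of the path.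

The path has a single stage.

Back to H10 and its two neighbours, C3 and C10: the point at 77% of the stretch of the path in which the bonds change has an electronic energy at B3LYP-D3(BJ)/def2-SVP in the gas phase of 7.5 kcal/mol below the minimum at the reactant end of the path, with 1.13 Å for H10-C3 (bond order 0.81), 1.72 Å for H10-C10 (0.13).

The path goes on beyond the point at 77% of that stretch: the energy there is still 12.4 kcal/mol above the minimum at the product end of the path.

The step comes to a -19.9 kcal/mol reaction energy at B3LYP-D3(BJ)/def2-SVP in the gas phase, in electronic energy, between the minima at the two ends of the path.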